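Question: for the step `N[N:3]=[C:8]=O.N[CH:1]=[O:9]>>N[N:3]1[C:8](=O)[O:9][C@H:1]1N`, how far apart do two kinds of calculation put the barrier, and does this step go with its class?

In the isocyanate, an amino group sits on N3, and C8 carries a double bond to N3 and another double bond to its own oxygen. In formamide, C1 bears an amino group and a hydrogen and carries a double bond to O9. The steps classed with this one are steps that start from two molecules, taken from a public data set and computed anew; they share one pattern of bonds with it: a carbon-nitrogen bond forms, a carbon-oxygen bond forms, a carbon-nitrogen double bond becomes a single bond and a carbon-oxygen double bond becomes a single bond. Of a structure only the changing bonds, and which of them have an atom in common, decide on membership; 9 non-hydrogen atoms is the largest member's size.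

N3-C1 forms, joining the isocyanate nitrogen to the formamide carbon. C8-O9 forms, joining the isocyanate carbon to the formamide oxygen. N3-C8 drops to a single bond, and C1-O9 drops to a single bond, in the same step. At the saddle point the reacting atoms form a ring of four atoms. The product is a new ring through these atoms: N3 bears its amino group, C1 bears its amino group and its hydrogen and is drawn as a stereocentre, C8 bears a carbonyl oxygen, and O9 bears nothing beyond its two ring bonds.

Barriers from the separated molecules, in electronic energy, in the gas phase, on geometries optimised at B3LYP-D3(BJ)/def2-SVP. This step's barrier is 17.0 kcal/mol at B3LYP-D3(BJ)/def2-SVP and 17.5 kcal/mol at ωB97M-V/def2-TZVP: it moves by +0.5 kcal/mol. Among the 88 steps of its class computed alike the median move is +1.0 kcal/mol; between -0.4 kcal/mol and +2.4 kcal/mol lie eight of ten: this step lies inside that span. The class moves by +1.0 kcal/mol in the median, by less than its allowance; on a single step the median may help or not; the barrier at ωB97M-V/def2-TZVP of a next step computed alike is estimated by its barrier at B3LYP-D3(BJ)/def2-SVP with the class's median added, give or take 1.4 kcal/mol: it held in eight of ten or more of these steps. This step itself: 17.0 kcal/mol at B3LYP-D3(BJ)/def2-SVP against 17.5 kcal/mol at ωB97M-V/def2-TZVP, 0.5 kcal/mol apart; with the median added 18.0 kcal/mol, 0.5 kcal/mol apart: within the allowance. This step belongs to the 88 steps counted.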